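The drawn structures come first: `O=[S@]1NC([CH2:2]c2ccc3cccc(Cl)c3c2)=NO1.C1([N:6]([O:1])C(=O)c2ccccc12)=O>>O=[S@]1NC([CH:2]c2ccc3cccc(Cl)c3c2)=NO1.C1([N:6]([OH:1])C(c2c1cccc2)=O)=O`. On the left stand the substrate and the phthalimide oxyl. In the substrate, the methylene carbon C2 joins a chlorinated naphthalene ring system to a five-membered ring of sulfur, nitrogen, carbon, nitrogen and oxygen, and a further oxygen is doubly bonded to the ring sulfur. In the phthalimide oxyl, O1 stands on N6, which lies between two carbonyl groups, and O1 bears an unpaired electron. On the right, the former H2 is bonded to O1 and C2 is a carbon radical: C2-H2 breaks and H2-O1 forms.

The reaction is a hydrogen atom transfer to the phthalimide N-oxyl radical.

The forecaster had the structures, the bonds that change, the method and what was asked, but no number. The forecaster reasoned that the oxygen-centred radical would act as an electrophilic abstractor. It reasoned that C2 would be doubly activated, with the naphthyl ring and the carbon-nitrogen double bond each delocalising the developing radical. It concluded that the carbon-hydrogen bond should be clearly weaker than a simple benzylic one, and that the new oxygen-hydrogen bond should be moderately strong. The forecaster expected the step to release energy. It judged that the electron-withdrawing heterocycle would work slightly against the polar effect, and that the naphthyl ring could donate charge at the transition state. It expected free energy corrections to add to the electronic barrier.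

For the geometry, the forecaster pictured H2 between C2 and O1 in a nearly symmetric arrangement. It reasoned that a carbon-hydrogen bond would naturally be longer than an oxygen-hydrogen bond. It expected the released energy to shift the structure toward the reactant side, which should shorten C2-H2 and lengthen H2-O1.

The zero is the complex of both partners, with gas-phase free energy (Grimme's treatment of low modes, at 298 K and 1 atm). The source of energies and coordinates is OrbMol v2, which is a neural network potential. The potential was built to copy ωB97M-V/def2-TZVPD. The electronic energies were corrected by a small network taught on related steps at the potential's target DFT level.

For this step the calculation arrives at a 19.3 kcal/mol barrier. The blind guess of 10.5 kcal/mol for the barrier proved 8.8 kcal/mol too low. The step as a whole carries an energy change of 5.5 kcal/mol, between the path's two minima, where the products lie together as one complex. At this level and from this zero, the guess that the step would release energy did not hold. Just one starting conformer and arrangement of the partners was followed.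

At O1, the computed structures have N6-O1 of length 1.25 Å at the start of the path, N6-O1 at 1.31 Å in the transition state and N6-O1 at 1.36 Å at the product end of the path. On the oxygen side of the transferring hydrogen, the computation shows H2-O1 of length 0.97 Å at the path's end and H2-O1 at 1.23 Å in the transition state. The forecast of 1.24 Å for H2-O1 proved 0.01 Å too long. The carbon side remains, with C2-H2 at 1.09 Å at the reactant end and C2-H2 at 1.33 Å at the saddle point. The forecast of 1.27 Å for C2-H2 proved 0.06 Å too short. The drawing leaves out a hydrogen bond from a hydrogen on nitrogen that stays on its atom to a carbonyl oxygen (two bonds from N6), present at all three points. Thermal terms stem from the potential without the correction.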